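`C=C[C@H](O)[N@@H+:6]([O-:4])[CH3:7]`

N6 in `C=C[C@H](O)[N@@H+:6]([O-:4])[CH3:7]` carries a methyl group, C7, and an oxygen, O4, and the reaction as drawn is `C=C[C@H](O)[N@@H+:6]([O-:4])[CH3:7]>>C=CC(O)[NH:6][O:4][CH3:7]`. The steps of one class all share one pattern of changing bonds between the same elements; in this step a carbon-oxygen bond forms and a carbon-nitrogen bond breaks; the members are steps that start from one molecule, taken from a public data set and computed anew. Of a structure only the changing bonds, and which of them have an atom in common, decide on membership; 10 non-hydrogen atoms is the largest member's size.

N6 is a positively charged nitrogen with four bonds: to O4, to C7, to one hydrogen, and to a carbon that carries a hydroxyl group, a vinyl group and a hydrogen. O4 bears the negative charge and has N6 as its only bonded neighbour. The two formal charges stand on directly bonded atoms. C7 has three hydrogens, and N6 is its only neighbour among the heavier atoms. The reactant is drawn with a set configuration at N6 and at the carbon bearing the hydroxyl group; the product is drawn with neither. C7 is the atom common to both changing bonds: C7-N6 breaks and C7-O4 forms, so the methyl group passes from the nitrogen to the oxygen bonded to it. In the product `C=CC(O)[NH:6][O:4][CH3:7]`, the new bond C7-O4 gives O4 two bonds, to N6 and C7, and N6 now bears three bonds. Neither atom carries a formal charge.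

Electronic energies in the gas phase, barriers from the minimum at the reactant end of the path; both levels on geometries from B3LYP-D3(BJ)/def2-SVP. +0.2 kcal/mol: by so much this step's barrier moves from B3LYP-D3(BJ)/def2-SVP, 63.5 kcal/mol, to ωB97M-V/def2-TZVP, 63.7 kcal/mol. The 145 steps of its class computed alike show +0.6 kcal/mol in the median for that change, eight of ten between -2.4 kcal/mol and +2.8 kcal/mol: this step lies inside that span. Here the allowance outweighs the class's median move, +0.6 kcal/mol; what carries over to a next step computed alike is the barrier at B3LYP-D3(BJ)/def2-SVP plus the class's median, with an allowance of 3.0 kcal/mol, as an estimate of the barrier at ωB97M-V/def2-TZVP: in the class itself that held for eight of ten or more of the steps. Taken as it is, this step's barrier at B3LYP-D3(BJ)/def2-SVP misses the one at ωB97M-V/def2-TZVP by 0.2 kcal/mol; adding the median gives 64.1 kcal/mol and leaves 0.4 kcal/mol: within the allowance; here the barrier at B3LYP-D3(BJ)/def2-SVP taken as it is lies nearer than the sum. The 145 steps counted include this step.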